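The forecaster could see the structures, the bonds that change, the level and the medium, and no number of the calculation. The reaction as drawn runs `COC(=O)[CH:4]=[N+:1]=[N-:7].O=[N+]([O-])[C:3]1=[CH:9]CCC1>>COC(=O)[C@@H:4]1[N:1]=[N:7][C@@H:9]2CCC[C@:3]12[N+](=O)[O-]`. As drawn, from left to right, this step is a 1,3-dipolar cycloaddition of a diazo compound to an alkene. Partner A is `COC(=O)[CH:4]=[N+:1]=[N-:7]`, which bears N1, C4 and N7, and partner B is `O=[N+]([O-])[C:3]1=[CH:9]CCC1`, which bears C3 and C9.

What do the drawings themselves settle? C4 carries the ester group and one hydrogen, and it is joined to the central nitrogen N1, which bears the formal positive charge, while the end nitrogen N7 bears the formal negative charge. C3 carries the nitro group. C9 carries one hydrogen, and three methylene groups close the five-membered carbon ring that holds C3 and C9. Two bonds form, C4-C3 and N7-C9. C4-N1 drops to a single bond, and so does C3-C9. The product holds a new five-membered ring of C4, N1, N7, C9 and C3, fused along C3-C9 to the original carbon ring.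

What height of barrier did the forecaster reach from this? The forecaster reasoned that the carbon end of the diazo compound would be its nucleophilic site. It expected that site to attack the alkene carbon beta to the nitro group most readily. The forecaster judged the bonding of C4 to the nitro-bearing C3 to be the less favoured polarity. It thought that this polarity would raise the barrier. It expected the quaternary centre at C3 and the nearby ester group to raise the barrier further.

What lengths did it look for in the two new bonds? The forecaster reasoned that C4-C3 would link two substituted carbons and would be the longer new bond at the transition state. It guessed that N7-C9 would be the shorter one.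

What look did it give the saddle point? The forecaster pictured both new bonds as still long and the pi systems as largely intact. The forecaster concluded that the unfavourable polarity would make the transition state central.

Now to the calculation, and to the lengths. The optimised structure has C4-C3 at 2.26 Å at the transition state. The forecast of 2.35 Å for C4-C3 came out 0.09 Å too long, which counts as a hit. The same structure has N7-C9 at 2.08 Å. The forecast of 2.15 Å for N7-C9 came out 0.07 Å too long, which counts as a hit. The path ends with C4-C3 at 1.56 Å at the product end of the path and N7-C9 at 1.48 Å.

Bond orders come next, and the charges are IAO charges and the bond orders are of Wiberg's kind, in the IAO basis, at B3LYP-D3(BJ)/def2-SVP. How far have the bonds travelled at the saddle point? The two forming bonds carry a C4-C3 bond order of 0.33 at the transition state and an N7-C9 bond order of 0.39. Of the bonds already present, the calculation shows a C4-N1 bond order of 1.25, a C3-C9 bond order of 1.41 and an N1-N7 bond order of 2.26. C4-C3 has covered 34% of the way to its product bond order, and N7-C9 has covered 40% of the way to its product bond order. On average the two forming bonds stand at 37% of their change in bond order. The blind forecast that the transition state would be central does not hold: the saddle point is early. Along the path the bonds change in one stage.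

The energies need a convention: here the level is B3LYP-D3(BJ)/def2-TZVP//B3LYP-D3(BJ)/def2-SVP in the gas phase, energies are told in electronic energy and a barrier is measured from the complex of the two partners, save where something else is named.

Which orbitals face each other across the gap between the molecules? Partner A has the HOMO of partner A at -6.8 eV at B3LYP-D3(BJ)/def2-SVP and the LUMO of partner A at -2.0 eV at B3LYP-D3(BJ)/def2-SVP. Partner B has the HOMO of partner B at -7.7 eV at B3LYP-D3(BJ)/def2-SVP and the LUMO of partner B at -2.4 eV at B3LYP-D3(BJ)/def2-SVP. The gap from the HOMO of partner B to the LUMO of partner A at B3LYP-D3(BJ)/def2-SVP, 5.6 eV, is larger than the gap from the HOMO of partner A to the LUMO of partner B at B3LYP-D3(BJ)/def2-SVP, 4.4 eV.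

How much charge has crossed between the two? Partner A has given up 0.09 e of charge at the transition state, and partner B has taken up 0.09 e of charge at the transition state.

What does it cost to bring the two molecules into their shapes at the saddle point, and what comes back from their contact? The electronic distortion energy of partner A at B3LYP-D3(BJ)/def2-SVP in the gas phase, 23.5 kcal/mol, is larger than that of partner B, 10.3 kcal/mol. The 23.5 kcal/mol of electronic energy to distort partner A, the 10.3 kcal/mol of electronic energy to distort partner B and the electronic interaction energy of -24.2 kcal/mol between them add up to the barrier of 9.6 kcal/mol in electronic energy above the separated molecules at B3LYP-D3(BJ)/def2-SVP in the gas phase.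

Where does the path end in energy? The calculation closes it with a reaction energy of -13.6 kcal/mol in electronic energy between the minima at the two ends of the path at B3LYP-D3(BJ)/def2-TZVP//B3LYP-D3(BJ)/def2-SVP in the gas phase.

How high, then, is the climb from the complex? The calculation gives a barrier of 22.3 kcal/mol in electronic energy above the complex of the two partners at B3LYP-D3(BJ)/def2-TZVP//B3LYP-D3(BJ)/def2-SVP in the gas phase. The blind forecast of 17.0 kcal/mol for the barrier in electronic energy above the complex of the two partners at B3LYP-D3(BJ)/def2-TZVP//B3LYP-D3(BJ)/def2-SVP in the gas phase came out 5.3 kcal/mol too low. With the geometries unchanged, a better level, ωB97M-V/def2-TZVP, gives this step a barrier of 22.8 kcal/mol above the complex of the two partners and a reaction energy of -25.1 kcal/mol.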